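`CN(C)C(=O)C[C@@:5]1([F:4])[N:9]=[N:8]1`

What sits at the reacting atoms? The carbon C5 bears a fluorine atom, F4, and a methylene group whose other neighbour is the carbonyl carbon of a dimethylamide group; C5 is also the one carbon of a three-membered ring, closed by N8 and N9. The reaction as drawn is `CN(C)C(=O)C[C@@:5]1([F:4])[N:9]=[N:8]1>>CN(C)C(=O)C[C:5][F:4].[N:9]#[N:8]`.

The step drawn here, read from left to right, is a loss of dinitrogen from a diazirine to a carbene.

Which molecules stand on each side? The reactant side holds a single molecule, `CN(C)C(=O)CC1(F)N=N1`. The product side holds two: the carbene `CN(C)C(=O)C[C]F` and dinitrogen `N#N`. No atom carries a formal charge on either side.

Which bonds are gone, and which are new? C5-N9 and C5-N8 both break in the same step, and the ring is gone with them. No pair of atoms is bonded on the product side that was unbonded in the reactant. N9-N8 is drawn as a double bond in the ring and as a triple bond in dinitrogen.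

What does this leave at each reacting atom? N8 and N9 each give up a bond to C5 and have one more bond to each other. C5 has two bonds as drawn on the product side, in place of four in the reactant.

A reaction energy here is the product side's energy less the reactant side's, taken between the separate, relaxed molecules of the two sides; everything here is at B3LYP-D3(BJ)/def2-SVP in the gas phase, the geometries and harmonic frequencies too; the class is one in which one molecule becomes two; free energies are for ideal gases at 298.15 K, each species at 1 atm. The correction of this step is -14.5 kcal/mol: its reaction energy is 13.1 kcal/mol in electronic energy and -1.4 kcal/mol in free energy. -11.5 kcal/mol is the entropy term by itself: splitting one molecule into two trades vibration for translation and rotation; the rest of the correction, -3.0 kcal/mol, is zero-point energy and thermal enthalpy. Leaving the class aside and counting all 8,144 computed steps in which one molecule becomes two, none larger than 24 non-hydrogen atoms, around a median of -15.1 kcal/mol, four in five of the corrections lie from -17.1 kcal/mol to -13.3 kcal/mol; so a step of no known class is estimated by its electronic reaction energy less 15.1 kcal/mol, with 2.0 kcal/mol as the margin. That margin comes from the steps counted, most of which lose a small molecule, and does not hold for every class: many steps that split a molecule take off about 18 kcal/mol. The 107 steps counted for this class have their median correction at -14.3 kcal/mol, and four in five of the corrections lie between -14.8 kcal/mol and -12.9 kcal/mol; this step's own correction lies inside that range. The finer rule puts the reaction energy in free energy of a further step of the class at its electronic reaction energy less 14.3 kcal/mol, margin 1.4 kcal/mol, that range's farthest reach from its median; the two margins come from how far the corrections scatter; the error of the level itself is in neither. Here the rule by the count of molecules yields -2.0 kcal/mol and the calculation -1.4 kcal/mol: a gap of 0.6 kcal/mol, inside that rule's margin of 2.0 kcal/mol. With the class known, 13.1 kcal/mol less 14.3 kcal/mol comes to -1.2 kcal/mol, which leaves 0.2 kcal/mol to the computed -1.4 kcal/mol, inside the class's margin of 1.4 kcal/mol; here the class's rule comes nearer. On the same geometries the more reliable ωB97M-V/def2-TZVP gives this step an electronic reaction energy of +6.9 kcal/mol.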